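Take the groups on the reacting atoms as you see them drawn: `CC(C)(C)/[CH:6]=[CH:8]/[CH2:2][N+:4](C)(C)[O-:9]>>CC(C)(C)[C@H:6]([CH:8]=[CH2:2])[O:9][N:4](C)C`. The step drawn here, read from left to right, is a [2,3]-Meisenheimer rearrangement of an allylic amine oxide.

What sits on each atom of the reactant? Read along the chain from the left. C6 carries a tert-butyl group and one hydrogen, and a double bond, drawn trans, joins it to C8, which carries one hydrogen. C8 is bonded to C2, a methylene carbon. C2 is bonded to N4, a quaternary nitrogen with a formal positive charge: besides C2, it bears two methyl groups and O9. O9 has a single bond to N4 and carries a formal negative charge. So the reactant is one neutral molecule with its two formal charges on neighbouring atoms.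

Which atoms take part? Five of them: O9, N4, C2, C8 and C6. They form a chain whose two ends, O9 and C6, are unbonded in the reactant. The two methyl groups and the tert-butyl group keep their bonds.

Which bonds change? One bond forms and one breaks: C6-O9 forms, and C2-N4 breaks. What happens to the double bond? C6-C8 drops to a single bond, and C8-C2 rises to a double bond. The nitrogen-oxygen bond stays a single bond.

And what is new in the product? It carries no formal charges. C6 now bears the tert-butyl group, hydrogen, O9 and C8, four different groups, so it is a stereocentre, drawn as one enantiomer. The double bond now stands at the end of the chain, with C2 as a methylene end, and N4 is a neutral nitrogen bearing two methyl groups and O9.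

B3LYP-D3(BJ)/def2-SVP, gas phase, for energies, geometries and harmonic frequencies alike; in this class one molecule passes through the saddle point, and both barriers count from the reactant at its lowest located minimum. Vibrations keep half a quantum each even at absolute zero: the zero-point energy; its change on the way to the saddle point goes into the barrier. A correction of -1.3 kcal/mol leads from 9.6 kcal/mol in electronic energy to 8.3 kcal/mol with zero-point energy. Four in five of 33 counted reactions of the class show a correction from -1.7 kcal/mol to -0.9 kcal/mol, median -1.5 kcal/mol. What to try on a further reaction of the class: take off 1.5 kcal/mol, allow a margin of 0.6 kcal/mol; at least four cases in five stayed inside that. Here: 9.6 kcal/mol less 1.5 kcal/mol leaves 8.1 kcal/mol, against 8.3 kcal/mol computed: 0.2 kcal/mol apart, inside the margin.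

How often such an estimate holds was counted on some computed cases of the class; for further cases it may hold less often.

On the same geometries the more reliable ωB97M-V/def2-TZVP gives this step an electronic barrier of 20.6 kcal/mol.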